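Look first at what sits on the reacting atoms. In `[CH2:3]=[CH:1][CH:6]=[O:8]` the methylene end C3 is joined through C1 to the aldehyde carbon C6, which carries O8. In `C1CO[CH:4]=[CH:2]C1` the double bond C2-C4 lies inside a six-membered ring, and C4 is bonded to the ring oxygen. What has to happen? C3-C2 forms and O8-C4 forms, giving `C1CO[C@H:4]2[O:8][CH:6]=[CH:1][CH2:3][C@H:2]2C1`, where C4 carries two oxygen atoms. At the transition state the reacting atoms form a ring of six atoms, and the approach is endo.

How high would you put the climb, with the structures alone before you? The forecaster reasoned that the ring oxygen makes C2 rich in electrons and that the carbonyl group makes C3 electrophilic. It reasoned that this pairing should help the step. The forecaster thought that the bond from oxygen to carbon would develop slowly. It expected some cost from settling the two rings into their fused arrangement, and it judged that the cyclic enol ether has no strongly activating group. For the reaction energy, the forecaster argued that two pi bonds would be traded for two sigma bonds. It expected the lost conjugation to trim the gain.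

Now you need a convention: energies are given in electronic energy at ωB97M-V/def2-TZVP//B3LYP-D3(BJ)/def2-SVP in the gas phase, unless something else is named, and a barrier is counted from the separated molecules. For this saddle point the calculation finds a barrier in electronic energy above the separated molecules at ωB97M-V/def2-TZVP//B3LYP-D3(BJ)/def2-SVP in the gas phase that comes to 23.7 kcal/mol. The blind forecast of 20.0 kcal/mol for the barrier in electronic energy above the separated molecules at ωB97M-V/def2-TZVP//B3LYP-D3(BJ)/def2-SVP in the gas phase was 3.7 kcal/mol too low. Across the step the calculation has a reaction energy of -33.7 kcal/mol in electronic energy between the separate, relaxed molecules of the two sides at ωB97M-V/def2-TZVP//B3LYP-D3(BJ)/def2-SVP in the gas phase. On that quantity, the blind forecast of -24.0 kcal/mol for the reaction energy in electronic energy between the separate, relaxed molecules of the two sides at ωB97M-V/def2-TZVP//B3LYP-D3(BJ)/def2-SVP in the gas phase was 9.7 kcal/mol too high.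

Is that barrier the only number you can quote for this saddle point? Keep the geometries, change the level: the barrier in electronic energy above the separated molecules in the gas phase, always with the saddle point and the minima on both sides as optimised at B3LYP-D3(BJ)/def2-SVP, comes to 17.0 kcal/mol at B3LYP-D3(BJ)/def2-SVP, 24.3 kcal/mol at B3LYP/6-31G(d), 18.2 kcal/mol at PBE0-D3(BJ)/def2-TZVP and 23.7 kcal/mol at ωB97M-V/def2-TZVP. Taken against the geometry's own level, going from B3LYP-D3(BJ)/def2-SVP to B3LYP/6-31G(d)//B3LYP-D3(BJ)/def2-SVP, in electronic energy in the gas phase, raises the barrier, counted from the separated molecules, by 7.3 kcal/mol. For the other functional, going from B3LYP-D3(BJ)/def2-SVP to PBE0-D3(BJ)/def2-TZVP//B3LYP-D3(BJ)/def2-SVP, in electronic energy in the gas phase, raises the barrier, counted from the separated molecules, by 1.2 kcal/mol.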